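Student: In `Oc1n[nH:4][cH:9][cH:6]1>>OC1=N[NH+:4]=[C-:9][CH2:6]1`, what does the hydrogen do on its way across, and how high does the energy get?

Tutor: Begin with the drawing. The reactant `Oc1[cH:6][cH:9][nH:4]n1` is a five-membered ring with two neighbouring nitrogen atoms. C9 carries H9 and sits between N4, which bears a hydrogen of its own, and C6, which also bears one hydrogen. The hydroxyl group stands on the carbon on the other side of C6, next to the second nitrogen. In the product `OC1=N[NH+:4]=[C-:9][CH2:6]1` H9 has moved. C9-H9 breaks and C6-H9 forms, so C6 ends with two hydrogens and C9 with none. As drawn, C9 then carries a formal negative charge and N4 a formal positive one. H9, C9 and C6 are the reacting atoms, and at the transition state they form a ring of three atoms.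

What would one expect from the structures alone? The forecaster reasoned that the ring would give up its cyclic conjugation and that C9 would be left as a divalent carbon. It reasoned that only the lone pair on N4 could help that carbon, so the barrier should be trimmed a little by this donation. The forecaster judged that the product would be costly, so the transition state should come late. The forecaster thought that the old bond to H9 would have to weaken before H9 could come close enough to C6 to bind. With one migrating atom and no intermediate, the path was expected to run in one stage.

Now follow the path. Two conventions come before the numbers: unless something else is named, an energy here is an electronic energy at B3LYP-D3(BJ)/def2-SVP in the gas phase, and a barrier is counted from the minimum at the reactant end of the path, and bond orders are Wiberg bond orders in the IAO basis.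

Look at where H9 stands between its two carbons near the reactant end: at 4% of the stretch of the path in which the bonds change the electronic energy at B3LYP-D3(BJ)/def2-SVP in the gas phase is 43.3 kcal/mol above the minimum at the reactant end of the path, with C6-H9 at 1.77 Å (bond order 0.05), C9-H9 at 1.13 Å (0.88).

Next, where is the top? The calculation gives this answer: the transition state comes at 46% of the stretch of the path in which the bonds change. On its position, the blind forecast that the transition state would be late does not hold: judged by how far the bond changes have come, the transition state is central.

How high is it? The calculation gives a barrier of 68.6 kcal/mol in electronic energy above the minimum at the reactant end of the path at B3LYP-D3(BJ)/def2-SVP in the gas phase. Beside it stands a barrier of 66.3 kcal/mol in electronic energy above the minimum at the reactant end of the path at ωB97M-V/def2-TZVP//B3LYP-D3(BJ)/def2-SVP in the gas phase. On the height, the blind forecast of 63.0 kcal/mol for the barrier in electronic energy above the minimum at the reactant end of the path at B3LYP-D3(BJ)/def2-SVP in the gas phase came out 5.6 kcal/mol too low.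

Do the two bonds to H9 change one after the other? According to the calculation, C9-H9 is half changed at 44% of the stretch of the path in which the bonds change, and C6-H9 is half changed at 47% of that stretch. On the sequence, the blind forecast that C9-H9 would change before C6-H9 along the path stays open: the calculation does not settle it.

Beyond the top, look again at the two distances from H9 and at the energy: at 77% of the stretch of the path in which the bonds change the electronic energy at B3LYP-D3(BJ)/def2-SVP in the gas phase is 59.7 kcal/mol above the minimum at the reactant end of the path, with C6-H9 at 1.15 Å (bond order 0.76), C9-H9 at 1.63 Å (0.13).

That leaves the shape of the whole path: the blind forecast that the path would run in one stage holds: the path has a single stage.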